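`Cl[C:4]#[N+:9][O-:3].CC[C:7](C)=[CH2:8]`

The reacting atoms close a ring of five: O3, N9 and C4 from one partner, C8 and C7 from the other. The three-atom partner is `Cl[C:4]#[N+:9][O-:3]`, a linear chain in which C4 bears chlorine, N9 carries the formal positive charge and O3 the formal negative one. The two-atom partner is `CC[C:7](C)=[CH2:8]`, an alkene whose C8 is a methylene end and whose C7 holds a methyl and an ethyl group.

What must happen to reach `CC[C@:7]1(C)[O:3][N:9]=[C:4](Cl)[CH2:8]1`? C4-C8 forms and O3-C7 forms, and these two new bonds make the ring. Inside the ring, C4-N9 drops to a double bond and C8-C7 drops to a single bond. C7 ends with four different neighbours and is a stereocentre in the product as drawn.

Three questions are open. Where on the way does the transition state lie? How high is it? And how do the two new bonds stand at points on the path, one near the top and one near the product end?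

Two conventions are needed beforehand. For the bonds, by bond order is meant the Wiberg bond order in the IAO basis, by charge the IAO charge. For the energies, what follows is electronic energy at B3LYP-D3(BJ)/def2-SVP in the gas phase wherever nothing else is named, with each barrier counted from the complex of the two partners.

Does the path pass through any resting place between the two partners and the ring? In the calculation, the path has a single stage. There is one saddle point to find, then, and one climb to size.

Where is that saddle point? Measured along the path, the transition state lies at 22% of the stretch of the path in which the bonds change. In terms of the bonds themselves, judged by how far the bond changes have come, the transition state is early.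

How high is the climb? The optimised saddle point stands for a barrier in electronic energy above the complex of the two partners at B3LYP-D3(BJ)/def2-SVP in the gas phase that comes to 9.5 kcal/mol. A single-point energy on the same geometry yields a barrier in electronic energy above the complex of the two partners at ωB97M-V/def2-TZVP//B3LYP-D3(BJ)/def2-SVP in the gas phase that comes to 12.4 kcal/mol.

What do the two gaps look like just past the top? The things to look at are the distance from the chlorine-bearing carbon to the methylene end, and the distance from the oxygen to the substituted alkene carbon. There, 26% into the stretch of the path in which the bonds change, the electronic energy at B3LYP-D3(BJ)/def2-SVP in the gas phase stands at 9.3 kcal/mol above the complex of the two partners; C4-C8 is 2.25 Å long (bond order 0.28), O3-C7 is 2.51 Å long (0.16).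

How does each new bond proceed from here? The calculation marks the midpoint of each change separately. For the carbon-carbon bond, C4-C8 reaches half of its change at 40% of the stretch of the path in which the bonds change. For the oxygen-carbon bond, O3-C7 reaches half of its change at 54% of that stretch.

What remains is the product end, where the ring of the drawn product is all but in place. The same two distances are to be read again, with the energy now counted against the same complex of the two partners. At that end, 98% into the stretch of the path in which the bonds change, the electronic energy at B3LYP-D3(BJ)/def2-SVP in the gas phase stands at 41.3 kcal/mol below the complex of the two partners; C4-C8 is 1.53 Å long (bond order 0.98), O3-C7 is 1.66 Å long (0.79).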